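The forecaster thought that the alkene would be essentially unactivated, with a cyclopropyl group as its only substituent. The reaction in question, with labels on the reacting atoms, is `CC(=O)/[CH:6]=[N+:8](\C)[CH2-:1].C1CC1[CH:7]=[CH2:9]>>CC(=O)[C@@H:6]1[N:8](C)[CH2:1][C@@H:7](C2CC2)[CH2:9]1`. As drawn, from left to right, this step is a 1,3-dipolar cycloaddition of an azomethine ylide to an alkene. Partner A is `[CH2-:1]/[N+:8](C)=[CH:6]/C(C)=O`, which bears C1, C6 and N8, and partner B is `[CH2:9]=[CH:7]C1CC1`, which bears C7 and C9. In the drawing of partner A, C1 carries the formal negative charge, N8 carries the formal positive charge, and C6 bears the acyl group. In partner B, C7 bears the cyclopropyl group and C9 is the terminal methylene. The two new bonds are C6-C9 and C1-C7, and the product holds C6, N8, C1, C7 and C9 in one ring.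

The forecaster reasoned that a ylide meeting an alkene with no electron-withdrawing group would have only a fair orbital match, and that a hurdle would remain. It reasoned that the step should be strongly exothermic because two new sigma bonds would replace a pi bond and a charge-separated arrangement. An exothermic step of this kind should reach its transition state before much bond formation, which would place the saddle point early on the path. Both forming bonds should stay long there. The forecaster expected them to be unequal. It expected C1-C7 to be the longer bond, with the substituted internal carbon C7 holding it back. It expected C6-C9 to be the shorter and more advanced bond, with the unsubstituted terminal methylene C9 at its end.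

The path studied here is the exo one, with the acyl group's carbonyl turned s-cis to the C6-N8 double bond, and the path runs in one stage, with a single imaginary frequency of 365i cm-1 at the saddle point. The optimised structure has C6-C9 measuring 2.42 Å at the transition state. The forecast of 2.18 Å for C6-C9 was 0.24 Å too short. The other forming bond appears in the same structure, with C1-C7 measuring 2.27 Å. The forecast of 2.40 Å for C1-C7 was 0.13 Å too long, which counts as a hit. For scale, the calculation arrives at C6-C9 measuring 1.56 Å at the product end of the path and C1-C7 measuring 1.56 Å.

How far have these bonds come at the saddle point? Charges are IAO charges and bond orders are Wiberg bond orders in the IAO basis, at B3LYP-D3(BJ)/def2-SVP. The forming bonds stand at a bond order of 0.27 for C6-C9 at the transition state and a bond order of 0.34 for C1-C7. Among the bonds already present, the structure shows a bond order of 1.57 for C9-C7 and a bond order of 1.35 for C1-N8. C6-C9 has covered 26% of the way to its product bond order, and C1-C7 has covered 33% of the way to its product bond order. The forecast that C6-C9 would be shorter and more advanced than C1-C7 does not hold. The two forming bonds have made 30% of their change in bond order on average. The blind forecast that the transition state would be early holds: the saddle point is early.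

The motion across the saddle point involves both forming bonds. C6-C9 makes up 34% of the stretching of the two forming bonds in the imaginary mode, and C1-C7 makes up 66% of the stretching of the two forming bonds in the imaginary mode. Charge moves between the partners as well: partner A has given up 0.07 e of charge at the transition state, and partner B has taken up 0.07 e of charge at the transition state. Atom by atom, the ylide termini come first. C6 shows -0.23 e on C6 at the reactant end of the path and -0.17 e on C6 at the transition state. C1 shows -0.25 e on C1 at the reactant end of the path and -0.21 e on C1 at the transition state. On the alkene carbons, C9 shows -0.30 e on C9 at the reactant end of the path and -0.31 e on C9 at the transition state, and C7 shows -0.13 e on C7 at the reactant end of the path and -0.15 e on C7 at the transition state.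

The energies remain. The setting, unless another is named: electronic energy, ωB97M-V/def2-TZVP//B3LYP-D3(BJ)/def2-SVP, the gas phase, with a barrier measured from the separated molecules. Over the whole step the calculation gives a reaction energy of -60.5 kcal/mol at ωB97M-V/def2-TZVP//B3LYP-D3(BJ)/def2-SVP in the gas phase, in electronic energy, between the separate, relaxed molecules of the two sides. Reaching the saddle-point geometry has a price for each partner. On one side stands an electronic distortion energy of partner A of 10.5 kcal/mol at B3LYP-D3(BJ)/def2-SVP in the gas phase. On the other stands an electronic distortion energy of partner B of 7.2 kcal/mol at B3LYP-D3(BJ)/def2-SVP in the gas phase. Opposite these costs comes an electronic interaction energy of -15.8 kcal/mol between the two distorted partners at the transition state at B3LYP-D3(BJ)/def2-SVP in the gas phase.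

Now the height of the barrier. A first figure is a 2.0 kcal/mol barrier at B3LYP-D3(BJ)/def2-SVP in the gas phase, in electronic energy, above the separated molecules. The second figure is a 5.0 kcal/mol barrier at ωB97M-V/def2-TZVP//B3LYP-D3(BJ)/def2-SVP in the gas phase, in electronic energy, above the separated molecules. The blind forecast of 13.0 kcal/mol for the barrier in electronic energy above the separated molecules at ωB97M-V/def2-TZVP//B3LYP-D3(BJ)/def2-SVP in the gas phase was 8.0 kcal/mol too high.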